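`C[C:10](=[O:9])[CH:3]=[C:6]=[O:5].FC[C:4]#[CH:2]`

A methyl group sits on C10 of one reacting molecule and a fluoromethyl group on C4 of the other, while C3 and C2 each bear one hydrogen and C6 bears none. The fluorine stands on the carbon attached to C4, two bonds away from that atom, and on no reacting atom itself. The step as drawn is `C[C:10](=[O:9])[CH:3]=[C:6]=[O:5].FC[C:4]#[CH:2]>>C[c:10]1[o:9][cH:2][c:4](CF)[c:6](=[O:5])[cH:3]1`. The step drawn here, read from left to right, is a [4+2] cycloaddition of an alpha-oxoketene with an alkyne to a 4H-pyran-4-one.

In the ketene `C[C:10](=[O:9])[CH:3]=[C:6]=[O:5]`, C3 links two units: the acetyl group, made up of the methyl group, C10 and O9, and the ketene end, in which C6 is doubly bonded both to C3 and to O5. The atoms O9, C10, C3 and C6 make a chain of four, with a double bond at each end of it. The alkyne `[CH:2]#[C:4]CF` is terminal: C2 is its hydrogen-bearing end, and C4 is its substituted carbon.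

Two bonds form in this step. O9-C2 forms between the acetyl oxygen and the hydrogen-bearing end of the alkyne. C6-C4 forms between the ketene carbon that bears O5 and the alkyne carbon that bears the fluoromethyl group. These two new bonds tie both ends of the chain to the two alkyne carbons, so a ring closes. As drawn, no bond breaks, and the product holds every atom of both molecules. Inside the chain, O9-C10 drops to a single bond, C10-C3 rises to a double bond, and C3-C6 drops to a single bond. The triple bond C2-C4 becomes a double bond.

The product `C[c:10]1[cH:3][c:6](=[O:5])[c:4](CF)[cH:2][o:9]1` has a six-membered ring of five carbons and one oxygen. Read round from the oxygen, that ring runs O9, C2, C4, C6, C3, C10. The methyl group stays on C10, next to O9. The fluoromethyl group stays on C4, next to C6, and O5 stands on C6 as a carbonyl oxygen. C2 and C3 each keep their hydrogen, so C2 lies between O9 and C4, and C3 lies between C6 and C10.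

Energies are electronic, at B3LYP-D3(BJ)/def2-SVP in the gas phase, counted from the complex of the two partners; how far a bond has come means the share made of its change in Wiberg bond order between the path's two ends. This step's barrier is 20.7 kcal/mol and its reaction energy -58.4 kcal/mol. At the saddle point O9-C2 measures 2.11 Å (bond order 0.24) and C6-C4 measures 2.12 Å (bond order 0.30). On the mean the two forming bonds have come 25% of their way at the saddle point; the 244 steps of its class computed alike show a median of 24%, eight of ten between 15% and 27%: this step lies inside that span. Of these steps the half with a reaction energy of -58.4 kcal/mol or under has its saddle points at a median of 23%, the other half at 25%: in this class the bonds have come less far at the saddle points of the more downhill steps; this step is of the more downhill half. Over 154 classes computed alike the classes' saddle points lie at a median of 26% in the most downhill third of the classes, by their median reaction energies (-108.0 kcal/mol to -35.0 kcal/mol), of 39% in the middle third and of 51% in the third at the uphill end (-10.0 kcal/mol to +38.3 kcal/mol); this step's class, at -58.4 kcal/mol, stands in the first third; for related steps textbooks know this direction, the more downhill the earlier the saddle point, as the Hammond postulate. In 0 of every 100 steps of this step's class the bond that stands in O9-C2's place is further along at the saddle point than the one in C6-C4's, in 67 the other way round; in 33 the two are level or no call can be made; for this step no call can be made. Eight of ten or more of the steps of this step's class keep within 9 points of its median; allow for as much on a next step of the class; less far the more downhill that next step is.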